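`O=[N+]([O-])c1cccc([N:2]=[N+:8]=[N-:1])c1.O=C[CH:5]=[CH2:6]`

Begin with the ring of five reacting atoms at the saddle point: N2, N8, N1, C5 and C6. They come from the two molecules of this step, written here with their labels: `O=[N+]([O-])c1cccc([N:2]=[N+:8]=[N-:1])c1.O=C[CH:5]=[CH2:6]>>O=C[C@@H:5]1[N:1]=[N:8][N:2](c2cccc([N+](=O)[O-])c2)[CH2:6]1`.

Read the left side with me. The three azide nitrogens run in a chain, N2, N8, N1, and N2 carries the aryl ring with its nitro group. The other molecule has the double bond C6-C5, with the aldehyde group on C5 and a methylene end at C6. What must change to reach the right side? Two bonds form, N2-C6 and N1-C5. C6-C5 drops to a single bond, and so does N2-N8. The product is a ring of five atoms, and the aldehyde group stays on C5. The step drawn here, read from left to right, is a 1,3-dipolar cycloaddition of an azide to an alkene.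

The saddle point and the minima on both sides were optimised at B3LYP-D3(BJ)/def2-SVP in the gas phase. Every other level you meet in this case is a single point on those geometries. So what do you want to know? How high is the barrier at each level? How far does each value lie from the one at the geometry's own level? And what becomes of the reaction energy?

Start at the geometry's own level. Unless something else is named, barriers are counted from the separated molecules and given in electronic energy, in the gas phase, at B3LYP-D3(BJ)/def2-SVP. This step has a barrier of 10.5 kcal/mol at B3LYP-D3(BJ)/def2-SVP in the gas phase, in electronic energy, above the separated molecules.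

What does a single point with the same basis set give? The calculation assigns the saddle point a barrier of 10.1 kcal/mol at PBE0-D3(BJ)/def2-SVP//B3LYP-D3(BJ)/def2-SVP in the gas phase, in electronic energy, above the separated molecules. Now change the basis set as well, and the step has a barrier of 14.2 kcal/mol at M06-2X/6-31G(d)//B3LYP-D3(BJ)/def2-SVP in the gas phase, in electronic energy, above the separated molecules. The last single point brings yet another basis set, and there you find a barrier of 16.7 kcal/mol at ωB97M-V/def2-TZVP//B3LYP-D3(BJ)/def2-SVP in the gas phase, in electronic energy, above the separated molecules.

Now look at the two ends of the path. The geometry's own level assigns the step a reaction energy of -26.6 kcal/mol at B3LYP-D3(BJ)/def2-SVP in the gas phase, in electronic energy, between the separate, relaxed molecules of the two sides. The first single point returns a reaction energy of -34.9 kcal/mol at PBE0-D3(BJ)/def2-SVP//B3LYP-D3(BJ)/def2-SVP in the gas phase, in electronic energy, between the separate, relaxed molecules of the two sides. The second one comes with a reaction energy of -33.3 kcal/mol at M06-2X/6-31G(d)//B3LYP-D3(BJ)/def2-SVP in the gas phase, in electronic energy, between the separate, relaxed molecules of the two sides. For the third you write down a reaction energy of -28.8 kcal/mol at ωB97M-V/def2-TZVP//B3LYP-D3(BJ)/def2-SVP in the gas phase, in electronic energy, between the separate, relaxed molecules of the two sides.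

How far, then, does each barrier lie from the one at the geometry's own level? Take the single points in the same order. In electronic energy in the gas phase, the change from B3LYP-D3(BJ)/def2-SVP to PBE0-D3(BJ)/def2-SVP//B3LYP-D3(BJ)/def2-SVP moves the barrier, counted from the separated molecules, by 0.4 kcal/mol: the two values count as about the same. Next in line, in electronic energy in the gas phase, the change from B3LYP-D3(BJ)/def2-SVP to M06-2X/6-31G(d)//B3LYP-D3(BJ)/def2-SVP raises the barrier, counted from the separated molecules, by 3.7 kcal/mol. Finally, in electronic energy in the gas phase, the change from B3LYP-D3(BJ)/def2-SVP to ωB97M-V/def2-TZVP//B3LYP-D3(BJ)/def2-SVP raises the barrier, counted from the separated molecules, by 6.2 kcal/mol.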